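`CO[C:7]1=[N:2][C:6](=O)[O:9]C1`

A: The bonds change within a ring of four atoms at the saddle point: C7, N2, C6 and O9. In the reactant `CO[C:7]1=[N:2][C:6](=O)[O:9]C1` the ring oxygen O9 is bonded to the carbonyl carbon C6, C6 to N2, and N2 to C7, which carries the methoxy group.

B: And O9 reaches C7 only by way of the methylene carbon. What happens to it?

A: C6-O9 breaks and C7-O9 forms. O9, the methylene carbon and C7 then make up a ring of three atoms in the product `CO[C:7]1([N:2]=[C:6]=O)C[O:9]1`.

B: What of the nitrogen?

A: C7-N2 drops to a single bond, and C6-N2 rises to a double bond. C6 keeps its outer oxygen, so the product carries an isocyanate group on C7, next to the methoxy group.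

B: So a ring of five atoms as drawn gives way to a ring of three, with a chain hanging from it. How high is the saddle point, and where does the product minimum lie? State your convention before any number.

A: For the energies, what follows is electronic energy at B3LYP-D3(BJ)/def2-SVP in the gas phase wherever nothing else is named, with each barrier counted from the minimum at the reactant end of the path. The geometry's own level yields a 57.0 kcal/mol barrier in electronic energy above the minimum at the reactant end of the path at B3LYP-D3(BJ)/def2-SVP in the gas phase.

B: And the other end of the path?

A: The product side comes out with a 33.8 kcal/mol reaction energy in electronic energy between the minima at the two ends of the path at B3LYP-D3(BJ)/def2-SVP in the gas phase.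

B: Those geometries were then taken to other levels as single points. How does the barrier move? Take the levels one after another.

A: To start with, the single points return a 62.1 kcal/mol barrier in electronic energy above the minimum at the reactant end of the path at M06-2X/def2-TZVP//B3LYP-D3(BJ)/def2-SVP in the gas phase. Against the starting level, in electronic energy in the gas phase, the change from B3LYP-D3(BJ)/def2-SVP to M06-2X/def2-TZVP//B3LYP-D3(BJ)/def2-SVP raises the barrier, counted from the minimum at the reactant end of the path, by 5.1 kcal/mol.

B: Its reaction energy?

A: There we have a 32.7 kcal/mol reaction energy in electronic energy between the minima at the two ends of the path at M06-2X/def2-TZVP//B3LYP-D3(BJ)/def2-SVP in the gas phase.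

B: Then the remaining level. What does it say about the barrier?

A: The computed value is a 59.3 kcal/mol barrier in electronic energy above the minimum at the reactant end of the path at ωB97M-V/def2-TZVP//B3LYP-D3(BJ)/def2-SVP in the gas phase.

B: And the product end?

A: The calculation finds a 35.1 kcal/mol reaction energy in electronic energy between the minima at the two ends of the path at ωB97M-V/def2-TZVP//B3LYP-D3(BJ)/def2-SVP in the gas phase.

B: What is the shift of this barrier against the level of the geometry?

A: Here, in electronic energy in the gas phase, the change from B3LYP-D3(BJ)/def2-SVP to ωB97M-V/def2-TZVP//B3LYP-D3(BJ)/def2-SVP raises the barrier, counted from the minimum at the reactant end of the path, by 2.3 kcal/mol.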